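In `c1ccc([N+:3](=[NH:1])[NH-:2])cc1.[CH:4]#[CH:7]>>c1ccc([N:3]2[NH:1][CH:4]=[CH:7][NH:2]2)cc1`, the bonds to be made are N1-C4 and N2-C7; what has to be given up is one unit of bond order at N1-N3 and one at C4-C7. The step drawn here, read from left to right, is a 1,3-dipolar cycloaddition of an azimine to an alkyne. The azimine `c1ccc([N+:3](=[NH:1])[NH-:2])cc1` is an open chain of three nitrogen atoms, with N3 in the middle and N1 and N2 at the ends. N3 bears a phenyl ring and the formal positive charge. N1 is doubly bonded to N3 and bears one hydrogen. N2 is singly bonded to N3, and it bears one hydrogen and the formal negative charge, so the molecule as a whole is neutral. The partner `[CH:4]#[CH:7]` is ethyne: C4 and C7 are joined by a triple bond, and each of these carbons bears one hydrogen. The alkyne carries no substituent, and its two carbon ends are identical as drawn. The two ends of the azimine differ as drawn, one neutral and doubly bonded, the other negatively charged and singly bonded. The phenyl ring stays outside the set of bonds that change, all of which lie among N1, N2, N3, C4 and C7. In the step, N1-N3 drops to a single bond, and C4-C7 becomes a double bond. The product `c1ccc([N:3]2[NH:1][CH:4]=[CH:7][NH:2]2)cc1` holds a new ring of five atoms, closed by the new bonds N1-C4 and N2-C7, and it carries no formal charges: N1, N2, C4 and C7 each bear one hydrogen, and N3 bears the phenyl ring.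

Barriers from the separated molecules, in electronic energy, in the gas phase, on geometries optimised at B3LYP-D3(BJ)/def2-SVP. The barrier of this step: 13.8 kcal/mol at B3LYP/def2-SVP; 8.6 kcal/mol at B3LYP-D3(BJ)/def2-SVP; the move, -5.2 kcal/mol. Of its class 255 steps are computed alike: for them that move has a median of -8.8 kcal/mol, and eight of ten lie between -10.2 kcal/mol and -7.4 kcal/mol: this step lies over the upper end of that span. A next step of this class computed alike: its barrier at B3LYP/def2-SVP plus the class's median, give or take 1.4 kcal/mol, is what to expect at B3LYP-D3(BJ)/def2-SVP: it held in eight of ten or more of these steps. For this step the sum did not come within the allowance: 5.0 kcal/mol, 3.6 kcal/mol from its barrier at B3LYP-D3(BJ)/def2-SVP.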